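`C[C:3]1([C:9](N)=[O:4])N[C:6]1=O`

Student: If I quote a barrier for this ring expansion, how much does the number depend on the level I quote it at?

Tutor: Let us begin with the bonds. C6-O4 forms and C6-C3 breaks. To see where these atoms sit, look at the reactant `C[C:3]1([C:9](N)=[O:4])N[C:6]1=O`. It holds a ring of three atoms made of C3, a nitrogen and the carbonyl carbon C6. C3 also bears a methyl group and the amide carbon C9, whose carbonyl oxygen is O4. The product is `C[c:3]1[nH][c:6](=O)[o:4][c:9]1N`, a ring of five atoms in which O4 stands between C6 and C9. So C6 lets go of C3 and is taken up by the amide oxygen, while the nitrogen keeps both of its ring neighbours. As drawn, C9-O4 drops to a single bond, and C9-C3 rises to a double bond. At the saddle point the reacting atoms C3, C9, O4 and C6 form a ring of four atoms.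

That much the structures tell us. Now your question splits into several. How high is the climb to that saddle point? What does leaving out the dispersion term do to it? What does each of the two levels with the other basis set do to it?

Before any energy we need a convention: the level is B3LYP-D3(BJ)/def2-SVP in the gas phase and the energies are given in electronic energy, unless something else is named; a barrier is counted from the minimum at the reactant end of the path. The saddle point and the minima on both sides of it were optimised at this level, and every other level is a single point on those structures.

Take the shifts in turn, beginning with the level closest in name to the geometry's own. For that one, in electronic energy in the gas phase, the change from B3LYP-D3(BJ)/def2-SVP to B3LYP/def2-SVP//B3LYP-D3(BJ)/def2-SVP moves the barrier, counted from the minimum at the reactant end of the path, by 0.2 kcal/mol, which counts as about the same. Next in turn, in electronic energy in the gas phase, the change from B3LYP-D3(BJ)/def2-SVP to M06-2X/def2-TZVP//B3LYP-D3(BJ)/def2-SVP raises the barrier, counted from the minimum at the reactant end of the path, by 3.3 kcal/mol. For the remaining level, in electronic energy in the gas phase, the change from B3LYP-D3(BJ)/def2-SVP to ωB97M-V/def2-TZVP//B3LYP-D3(BJ)/def2-SVP raises the barrier, counted from the minimum at the reactant end of the path, by 1.6 kcal/mol.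

With the shifts in hand, the barriers themselves can be set side by side in the same order: with the saddle point and the minima on both sides kept as optimised at B3LYP-D3(BJ)/def2-SVP, the barrier in electronic energy above the minimum at the reactant end of the path in the gas phase comes to 28.8 kcal/mol at B3LYP-D3(BJ)/def2-SVP, 28.6 kcal/mol at B3LYP/def2-SVP, 32.1 kcal/mol at M06-2X/def2-TZVP and 30.4 kcal/mol at ωB97M-V/def2-TZVP.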